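Let us begin with what the forecaster has in front of it, and what it lacks. It has the drawn reaction, `O=[C:9]1[CH2:7][C:3](=O)[CH2:6]1>>O=[C:3]=[CH2:7].O=[C:9]=[CH2:6]`, the list of bonds that change, and the method and medium. It has seen none of the computed values: no geometry, no energy, no frequency.

We can read the same drawing ourselves. The reactant `O=[C:9]1[CH2:7][C:3](=O)[CH2:6]1` is a ring of four carbon atoms. C3 and C9 each carry a carbonyl oxygen, and C6 and C7 are the two methylene carbons between them. C7-C9 breaks and C6-C3 breaks. What remains is two identical fragments, `O=[C:3]=[CH2:7]` and `O=[C:9]=[CH2:6]`. C7-C3 rises to a double bond, and C6-C9 rises to a double bond. The four reacting atoms are the ring itself.

Now the forecast. The forecaster reasoned that cutting both ring bonds evenly would be disfavoured on orbital grounds. It thought that the carbonyl groups beside each breaking bond should make an uneven route cheaper, since the charge separation developing along a lengthening bond would be stabilised. It therefore expected a single transition state with one ring bond stretched toward rupture while the other would stay close to an ordinary single bond. The forecaster assumed that C6-C3 would be the long one and that C7-C9 would be the short one. On position, the forecaster argued that the products should reach their linear shape only once both bonds are gone, and it judged that the transition state would be late. For the barrier, the forecaster reasoned that breaking a carbon-carbon bond with no reagent to help should cost a great deal of energy.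

So, to the calculation, geometry to begin with. In the ring we start from a C7-C9 distance of 1.54 Å at the reactant end of the path and a C6-C3 distance of 1.54 Å. At the saddle point the calculation gives C7-C9 at 1.74 Å and C6-C3 at 2.57 Å at the transition state, and the structure has a single imaginary frequency of 379i cm-1. Within that mode, C6-C3 makes up 64% of the stretching of the two breaking bonds in the imaginary mode.

How far has each bond changed? A word on definitions: bond orders are Wiberg bond orders in the IAO basis and charges are IAO charges, at B3LYP-D3(BJ)/def2-SVP. The calculation gives a C7-C9 bond order of 0.64 at the transition state and a C6-C3 bond order of 0.20. In terms of progress, C7-C9 stands at 33% of its change in bond order, and C6-C3 stands at 79% of its change in bond order. As for the sequence, along the path C7-C9 lags behind C6-C3, and along the path the bonds change in one stage. The two bonds that stay in the fragments show a C7-C3 bond order of 1.26 at the transition state and a C6-C9 bond order of 1.45. For the pair of breaking bonds, on average the two breaking bonds stand at 56% of their change in bond order, and the calculation gives a synchronicity of 0.59 at the transition state.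

Where does the charge go? On the C6-C3 side the calculation gives -0.50 e on C6 at the transition state and 0.50 e on C3. Those two atoms come from -0.38 e on C6 at the reactant end of the path and 0.39 e on C3.

Now we need energies, and a convention for them: unless something else is named, an energy here is an electronic energy at M06-2X/def2-TZVP on geometries from B3LYP-D3(BJ)/def2-SVP in the gas phase, and a barrier is counted from the minimum at the reactant end of the path. The calculation gives a barrier of 44.0 kcal/mol in electronic energy above the minimum at the reactant end of the path at M06-2X/def2-TZVP//B3LYP-D3(BJ)/def2-SVP in the gas phase. For the whole step it gives a reaction energy of 18.6 kcal/mol in electronic energy between the minima at the two ends of the path at M06-2X/def2-TZVP//B3LYP-D3(BJ)/def2-SVP in the gas phase.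

That leaves the verdicts, item by item. On the short bond: the blind forecast of 1.72 Å for C7-C9 at the transition state came out 0.02 Å too short, which counts as a hit. On the long bond: the forecast of 2.35 Å for C6-C3 came out 0.22 Å too short. On the position along the path: the blind forecast that the transition state would be late does not hold: the transition state is central. On the energy: the blind forecast of 48.0 kcal/mol for the barrier in electronic energy above the minimum at the reactant end of the path at M06-2X/def2-TZVP//B3LYP-D3(BJ)/def2-SVP in the gas phase came out 4.0 kcal/mol too high.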